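Begin with the groups on the reacting atoms in `C[N+:7]([B-:2](F)(F)[CH2:5][CH:1]=[CH2:9])=[C:6](C)C>>C[N:7]([B:2](F)F)[C:6](C)(C)[CH2:9][CH:1]=[CH2:5]`. What do you see on the left? B2 carries two fluorines, N7 and the allyl chain, which is attached through C5, and B2 bears the formal negative charge. N7 carries a methyl group and the formal positive charge, and it is double-bonded to C6, which bears two methyl groups. At the other end of the allyl chain, C9 is a methylene end, double-bonded to C1.

As drawn, from left to right, this step is a transfer of the allyl group from boron to the imine carbon within the adduct of an allylborane with an imine, over a ring of six, giving an aminoborane.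

Which bonds change? C9-C6 forms and C5-B2 breaks. C1-C5 rises to a double bond, while C9-C1 drops to a single bond and N7-C6 drops to a single bond. What is new on the right? C6 now bears C9 as its fourth substituent, C5 is the methylene end of the new double bond, and B2 has three neighbours and no formal charge. And at the saddle point? There, B2, C5, C1, C9, C6 and N7 form a ring of six atoms, a chair.

Gas phase, electronic energies, barriers from the reactant at its lowest located minimum; the geometries come from B3LYP-D3(BJ)/def2-SVP. Between B3LYP-D3(BJ)/def2-SVP and B3LYP-D3(BJ)/def2-TZVP this step's barrier moves by +2.0 kcal/mol: from 11.4 kcal/mol to 13.4 kcal/mol. The moves of 192 steps computed alike in its class have the median +1.4 kcal/mol; eight of ten are found in the span from +1.0 kcal/mol to +1.9 kcal/mol: this step lies over the upper end of that span. What carries over to a next step computed alike is the barrier at B3LYP-D3(BJ)/def2-SVP plus the class's median, with an allowance of 0.5 kcal/mol, as an estimate of the barrier at B3LYP-D3(BJ)/def2-TZVP: eight of ten or more of the counted steps lay inside. The bare distance between this step's two barriers is 2.0 kcal/mol; the sum with the median is 12.8 kcal/mol, 0.6 kcal/mol the distance left: outside the allowance. This step belongs to the 192 steps counted.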